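The forecaster had before it only the drawn structures, the bonds that change, and the level and medium of the calculation; no energy, no length and no bond order was in its view. The reactant `C/[CH:6]=[C:2](\N)[CH:7](C)[C:4](N)=O` carries an amino group on C2, which is doubly bonded to C6, and an amide group whose carbon C4 sits on C7. In the product `C[CH:6]1[C:2](N)([C:4](N)=O)[CH:7]1C` the atoms C2, C6 and C7 make up a three-membered ring, and C2 bears both the amino group and the amide group. On the way C7-C6 forms, C4-C2 forms and C7-C4 breaks, while C2-C6 drops to a single bond.

The forecaster pictured the amide carbon leaving C7 with its electron pair, and it reasoned that C6 would then attack C7 while C2 would capture the migrating group. It thought that this polarisation should ease the shift. The forecaster argued that a neutral closed-shell molecule rearranging all these bonds in one step would still have to pass through a half-bonded geometry, so the barrier was expected to lie above those usual for pericyclic reactions. The forecaster reasoned that the product would give up the conjugation of the amino group with the double bond and would take on a small ring, so the step should cost energy. From that it inferred that the saddle point should look like the product. Accordingly C7-C4 was expected to be stretched beyond a normal bond at the saddle point, and C4-C2 was expected to be still somewhat open.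

The geometry comes first. At the saddle point the reacting atoms form a ring of four atoms, and the optimised structure has a C4-C2 distance of 1.67 Å at the transition state. For this forming bond, the forecast of 2.02 Å for C4-C2 was 0.35 Å too long. The bond that the amide carbon has to give up starts from a C7-C4 distance of 1.55 Å at the reactant end of the path, and the saddle point shows a C7-C4 distance of 1.53 Å at the transition state. The forecast of 2.15 Å for C7-C4 was 0.62 Å too long. The ring-closing contact stands at a C7-C6 distance of 2.27 Å.

How far has each bond come? Throughout, bond orders are Wiberg bond orders in the IAO basis and charges are IAO charges. By this count C4-C2 has made 71% of its change in bond order at the transition state, and C7-C6 has made 37% of its change in bond order. For the breaking bond, C7-C4 has made 1% of its change in bond order. Over the set, the three forming and breaking bonds have made 36% of their change in bond order on average. On the place of the saddle point along the path, the blind forecast that the transition state would be late does not hold: the transition state is early.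

There remains the height of the climb. For what comes next, energies are given in electronic energy at B3LYP-D3(BJ)/def2-SVP in the gas phase, unless something else is named, and a barrier is counted from the minimum at the reactant end of the path. The calculation finds a 7.3 kcal/mol reaction energy in electronic energy between the minima at the two ends of the path at B3LYP-D3(BJ)/def2-SVP in the gas phase. The passage over the saddle point requires a barrier in electronic energy above the minimum at the reactant end of the path at B3LYP-D3(BJ)/def2-SVP in the gas phase that comes to 86.6 kcal/mol. Against this value, the blind forecast of 57.0 kcal/mol for the barrier in electronic energy above the minimum at the reactant end of the path at B3LYP-D3(BJ)/def2-SVP in the gas phase was 29.6 kcal/mol too low.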